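The step is drawn as `c12c(c(ncn2)Oc2ccc3c(ccn3C(=O)N(c3noc(C4(CO)CC4)[c:8]3)C[CH:5]=[CH2:7])c2)CNC1>>C(=O)(n1ccc2c1ccc(Oc1c3CNCc3ncn1)c2)N1c2[c:8]([C@H:5](C1)[CH2:7])c(C1(CO)CC1)on2`. In the reactant, C8 is a carbon of an isoxazole ring and carries the unpaired electron. One ring neighbour of C8 bears a cyclopropane with a hydroxymethyl group; the other bears a nitrogen. That nitrogen holds a carbonyl group, which links it to an indole nitrogen, and an allyl group, whose methylene is bonded to C5, the inner alkene carbon; C7 is the terminal alkene carbon. In kind, the step is a five-membered ring closure by an aryl radical on an allyl group. Between the two drawn structures, C5-C8 forms and C7-C5 becomes single. The new ring contains C8, C5, the allylic methylene, the nitrogen and the isoxazole carbon bearing that nitrogen. In the product, C7 is a methylene radical on C5. How close are C5 and C8 in the transition structure, and how far has the C7-C5 double bond stretched there? The computation returns a C5-C8 separation of 2.29 Å in the transition structure, beside C7-C5 at 1.35 Å at the transition state. Set against these stand a C7-C5 distance of 1.33 Å at the path's start and a C7-C5 distance of 1.48 Å in the path's last minimum. The new bond appears with a C5-C8 distance of 1.51 Å at the end of the path. How large is the barrier, and where does the step finish in energy? Geometries and energies rest on OrbMol v2, which is a neural network potential. As for energies, the zero is the minimum at the start of the path, with gas-phase electronic energy. The ring closure comes out with a 1.4 kcal/mol barrier. The balance of the step is a -35.4 kcal/mol reaction energy, between the path's two minima. The path started from a single initial conformer. The potential aims to copy ωB97M-V in def2-TZVPD.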